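`[CH2:3]=[S+:8][O-:6].C[C:9](C)=[CH:1]C(F)(F)F`

The ring of atoms in which the bonds change has five members at the saddle point: C3, S8, O6, C1 and C9. They come from the two molecules of this reaction: `[CH2:3]=[S+:8][O-:6].C[C:9](C)=[CH:1]C(F)(F)F>>C[C:9]1(C)[CH2:3][S:8][O:6][C@H:1]1C(F)(F)F`. The step drawn here, read from left to right, is a 1,3-dipolar cycloaddition of a sulfine (a thiocarbonyl oxide) to an alkene.

What does each molecule bring? The first, `[CH2:3]=[S+:8][O-:6]`, is a chain of three atoms: the methylene end C3 is double-bonded to S8, and O6 is bonded to S8. S8 carries the formal positive charge and O6 the formal negative charge. The second, `C[C:9](C)=[CH:1]C(F)(F)F`, is an alkene with the double bond C9-C1.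

What sits on the alkene carbons? C9 bears two methyl groups. C1 bears one hydrogen and the trifluoromethyl group, the reference group for the shape of the transition state, which is endo.

Which bonds change? Two bonds form: C3-C9 joins the methylene end to the carbon with the two methyl groups, and O6-C1 joins the oxygen to the carbon with the trifluoromethyl group. C3-S8 drops to a single bond, and C9-C1 drops to a single bond.

What is new in the product, `C[C:9]1(C)[CH2:3][S:8][O:6][C@H:1]1C(F)(F)F`? It has a saturated ring in which S8 and O6 are free of formal charge, C9 is a quaternary carbon, and C1 is a stereocentre with the configuration as drawn.

The two barriers are taken from the separated molecules; one level serves throughout, B3LYP-D3(BJ)/def2-SVP, for geometries and harmonic frequencies too; free energies are for ideal gases at 1 atm each, 298.15 K; in this class two molecules meet at the saddle point. To the electronic barrier are added the changes in zero-point energy and thermal enthalpy and the entropy term, which is minus the temperature times the change in entropy. For this step the calculation gives 12.3 kcal/mol in electronic energy and 27.9 kcal/mol in free energy: its correction is +15.6 kcal/mol. The entropy term alone comes to +14.7 kcal/mol: at the saddle point two molecules move as one unit, and free motion has turned into vibration. The class is counted over 491 steps: their median correction is +14.9 kcal/mol, and four in five of them fall between +14.0 kcal/mol and +15.8 kcal/mol; the step told here lies inside that range. For a further step of the class: its electronic barrier plus 14.9 kcal/mol, margin 0.9 kcal/mol: enough in at least four of five counted steps. Tried on this step: 12.3 kcal/mol and 14.9 kcal/mol add up to 27.2 kcal/mol; the calculation gives 27.9 kcal/mol: 0.7 kcal/mol off, inside the margin. The def2-SVP basis is too small for the bonds of oxidised sulfur. This step's electronic barrier is better taken from ωB97M-V/def2-TZVP, which on the same geometries gives 24.6 kcal/mol.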